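`C[C@H]1[C@@H](Br)[C@@H:1]2[C:4](=O)[O:2][C@H:3]1[CH:5]=[CH:6]2`

Start with the drawing. The ester bridge of this bicyclic lactone runs from C1, which carries the carbonyl carbon C4, to C3, which carries the ring oxygen O2. C1 is also bonded to the alkene carbon C6, and C3 to the alkene carbon C5. The bromine sits on the ring carbon next to C1, and the methyl group sits on the ring carbon next to C3. Here is the step as drawn: `C[C@H]1[C@@H](Br)[C@@H:1]2[C:4](=O)[O:2][C@H:3]1[CH:5]=[CH:6]2>>O=[C:4]=[O:2].C[C@H]1[C@@H](Br)[CH:1]=[CH:6][CH:5]=[CH:3]1`.

The step drawn here, read from left to right, is a retro-Diels-Alder loss of carbon dioxide from the bicyclic adduct of a 2-pyrone and an alkene.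

From the drawing, C1-C4 breaks and C3-O2 breaks. C1-C6 rises to a double bond, C5-C3 rises to a double bond, and O2-C4 rises to a double bond, while C6-C5 drops to a single bond. The bridge leaves as carbon dioxide, and the ring stays behind as a diene with its bromine and methyl group.

Two questions would come first: how high the climb should be and how much energy should come out. The forecaster reasoned that the climb would come from both breaking bonds having to stretch well before the new double bonds developed. It reasoned that the double bond between C5 and C6 would ease the climb by supporting radical-like character at C1 and C3. The methyl group and bromine should have only weak effects. On the energy balance, the forecaster thought that opening the tight bicycle would favour the forward direction. It thought the same of forming very stable carbon dioxide and of conjugating the two new ring double bonds. Against that, it argued that turning two single bonds into pi bonds would be no great net gain.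

Now the calculation. Unless something else is named, an energy here is an electronic energy at ωB97M-V/def2-TZVP on geometries from B3LYP-D3(BJ)/def2-SVP in the gas phase and a barrier is counted from the reactant at its lowest located minimum. The saddle point stands as a 38.6 kcal/mol barrier at ωB97M-V/def2-TZVP//B3LYP-D3(BJ)/def2-SVP in the gas phase, in electronic energy, above the reactant at its lowest located minimum. On the height of the climb, the blind forecast of 33.0 kcal/mol for the barrier in electronic energy above the reactant at its lowest located minimum at ωB97M-V/def2-TZVP//B3LYP-D3(BJ)/def2-SVP in the gas phase was 5.6 kcal/mol too low.

That bare figure is only the start. Zero-point energy is the vibrational energy a molecule keeps even in its lowest vibrational state. With it included, the step faces a 36.0 kcal/mol barrier at ωB97M-V/def2-TZVP//B3LYP-D3(BJ)/def2-SVP in the gas phase, in electronic energy with zero-point energy, above the reactant at its lowest located minimum. Enthalpy comes next, as a 36.4 kcal/mol barrier at ωB97M-V/def2-TZVP//B3LYP-D3(BJ)/def2-SVP in the gas phase, in enthalpy, above the reactant at its lowest located minimum. Free energy with plain harmonic modes appears as a 35.4 kcal/mol barrier at ωB97M-V/def2-TZVP//B3LYP-D3(BJ)/def2-SVP in the gas phase, in free energy (harmonic, 1 atm), above the reactant at its lowest located minimum. The molar standard state gives a 35.4 kcal/mol barrier at ωB97M-V/def2-TZVP//B3LYP-D3(BJ)/def2-SVP in the gas phase, in free energy (harmonic, 1 M), above the reactant at its lowest located minimum. Treating the low modes after Grimme gives a 35.6 kcal/mol barrier at ωB97M-V/def2-TZVP//B3LYP-D3(BJ)/def2-SVP in the gas phase, in free energy (low modes after Grimme, 1 atm), above the reactant at its lowest located minimum. The molar standard state on top of that gives a 35.6 kcal/mol barrier at ωB97M-V/def2-TZVP//B3LYP-D3(BJ)/def2-SVP in the gas phase, in free energy (low modes after Grimme, 1 M), above the reactant at its lowest located minimum.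

Then there is where the step leads. The path ends with a reaction energy of -12.4 kcal/mol at B3LYP-D3(BJ)/def2-SVP in the gas phase, in electronic energy, between the minima at the two ends of the path. It also shows a reaction energy of -8.4 kcal/mol at ωB97M-V/def2-TZVP//B3LYP-D3(BJ)/def2-SVP in the gas phase, in electronic energy, between the minima at the two ends of the path. The separated products show a reaction energy of -5.1 kcal/mol at ωB97M-V/def2-TZVP//B3LYP-D3(BJ)/def2-SVP in the gas phase, in electronic energy, between the separate, relaxed molecules of the two sides. The blind forecast of -15.0 kcal/mol for the reaction energy in electronic energy between the separate, relaxed molecules of the two sides at ωB97M-V/def2-TZVP//B3LYP-D3(BJ)/def2-SVP in the gas phase was 9.9 kcal/mol too low.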